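`C1C[CH:8]([B:4]2OCCO2)C1.C[C:1](=[O:3])[OH:2]`

A ring of six atoms, B4, O3, C1, O2, H2 and C8, carries the bond changes at the transition state of this step: `C1C[CH:8]([B:4]2OCCO2)C1.C[C:1](=[O:3])[OH:2]>>C1C[CH2:8]C1.C[C:1]([O:3][B:4]1OCCO1)=[O:2]`. The step drawn here, read from left to right, is a protonolysis of a carbon-boron bond by a carboxylic acid through a six-membered ring.

In `C1C[CH:8]([B:4]2OCCO2)C1`, the boron atom B4 is bonded to C8 of a four-membered carbon ring and to the two oxygen atoms of a five-membered ring. In `C[C:1](=[O:3])[OH:2]`, H2 is bonded to O2, and O3 is the carbonyl oxygen on C1. Reading across the arrow, two bonds form, B4-O3 and C8-H2, and two break, B4-C8 and H2-O2. O2-C1 rises to a double bond, and C1-O3 drops to a single bond. C8 ends up bearing hydrogen in `C1CCC1`, and the boron ring ends up on O3 in `CC(=O)OB1OCCO1`.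

The saddle point and the minima on both sides were optimised at B3LYP-D3(BJ)/def2-SVP, and each other level in this text is a single point on those geometries. Two questions stand open. How high does the saddle point lie at each level? And how far does each number stand from that of the geometry's own level?

What follows is electronic energy at B3LYP-D3(BJ)/def2-SVP in the gas phase wherever nothing else is named, with each barrier counted from the separated molecules. The geometry's own level gives a barrier of 19.7 kcal/mol in electronic energy above the separated molecules at B3LYP-D3(BJ)/def2-SVP in the gas phase. A single point with the dispersion term left out gives a barrier of 27.0 kcal/mol in electronic energy above the separated molecules at B3LYP/def2-SVP//B3LYP-D3(BJ)/def2-SVP in the gas phase. The next single point comes to a barrier of 16.1 kcal/mol in electronic energy above the separated molecules at PBE0-D3(BJ)/def2-SVP//B3LYP-D3(BJ)/def2-SVP in the gas phase. A third one gives a barrier of 21.0 kcal/mol in electronic energy above the separated molecules at ωB97X-D/def2-SVP//B3LYP-D3(BJ)/def2-SVP in the gas phase. The last of the series comes to a barrier of 24.0 kcal/mol in electronic energy above the separated molecules at M06-2X/6-311+G(d,p)//B3LYP-D3(BJ)/def2-SVP in the gas phase.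

Now the two sides of the reaction, with the levels in the same order. The geometry's own level gives a -20.3 kcal/mol reaction energy in electronic energy between the separate, relaxed molecules of the two sides at B3LYP-D3(BJ)/def2-SVP in the gas phase. Its counterpart with the dispersion term left out is a -21.3 kcal/mol reaction energy in electronic energy between the separate, relaxed molecules of the two sides at B3LYP/def2-SVP//B3LYP-D3(BJ)/def2-SVP in the gas phase. The next entry is a -18.5 kcal/mol reaction energy in electronic energy between the separate, relaxed molecules of the two sides at PBE0-D3(BJ)/def2-SVP//B3LYP-D3(BJ)/def2-SVP in the gas phase. The one behind it is a -18.8 kcal/mol reaction energy in electronic energy between the separate, relaxed molecules of the two sides at ωB97X-D/def2-SVP//B3LYP-D3(BJ)/def2-SVP in the gas phase. The series closes with a -18.2 kcal/mol reaction energy in electronic energy between the separate, relaxed molecules of the two sides at M06-2X/6-311+G(d,p)//B3LYP-D3(BJ)/def2-SVP in the gas phase.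

What remains is the barrier at each level, set against the geometry's own. At B3LYP-D3(BJ)/def2-SVP, in electronic energy, the D3(BJ) dispersion term lowers the barrier, counted from the separated molecules, by 7.3 kcal/mol. For the next level in the series, going from B3LYP-D3(BJ)/def2-SVP to PBE0-D3(BJ)/def2-SVP//B3LYP-D3(BJ)/def2-SVP, in electronic energy in the gas phase, lowers the barrier, counted from the separated molecules, by 3.6 kcal/mol. For the third single point, going from B3LYP-D3(BJ)/def2-SVP to ωB97X-D/def2-SVP//B3LYP-D3(BJ)/def2-SVP, in electronic energy in the gas phase, raises the barrier, counted from the separated molecules, by 1.3 kcal/mol. Finally, going from B3LYP-D3(BJ)/def2-SVP to M06-2X/6-311+G(d,p)//B3LYP-D3(BJ)/def2-SVP, in electronic energy in the gas phase, raises the barrier, counted from the separated molecules, by 4.3 kcal/mol.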